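In `[OH:9][CH2:1][CH2:6][CH3:4]>>[CH2:4]=[CH2:6].[O:9]=[CH2:1].[H][H]` the starting molecule is propyl alcohol, `[CH3:4][CH2:6][CH2:1][OH:9]`: the hydroxyl group, O9 with its hydrogen H9, sits on the methylene carbon C1, the methylene carbon C6 stands next to C1, and the chain ends in the methyl carbon C4, which bears H4. The steps of one class all share one pattern of changing bonds between the same elements; in this step a hydrogen-hydrogen bond forms, a carbon-carbon bond breaks, a carbon-hydrogen bond breaks, a hydrogen-oxygen bond breaks, a carbon-carbon single bond becomes a double bond and a carbon-oxygen single bond becomes a double bond; the members are steps that start from one molecule, taken from two public data sets and computed anew. Of a structure only the changing bonds, and which of them have an atom in common, decide on membership; 8 non-hydrogen atoms is the largest member's size. Each carbon of the chain bears hydrogens and nothing else beyond its chain bonds and, at C1, the oxygen. The step is drawn as one neutral molecule going to three neutral molecules, with no formal charge on any atom on either side. C4-H4 breaks at the methyl end, C6-C1 breaks in the middle of the chain, and O9-H9 breaks at the hydroxyl group. H4-H9 forms between the two freed hydrogens, C4-C6 rises to a double bond, and C1-O9 rises to a double bond. The products are ethene `[CH2:4]=[CH2:6]`, with C4 and C6 each now a methylene end; formaldehyde `[CH2:1]=[O:9]`, where C1 bears two hydrogens and O9 bears none; and molecular hydrogen `[H][H]`. At the saddle point the reacting atoms H9, O9, C1, C6, C4 and H4 form a ring of six atoms. Counted from the minimum at the reactant end of the path: electronic energies, gas phase, geometries from B3LYP-D3(BJ)/def2-SVP throughout. +8.2 kcal/mol: by so much this step's barrier moves from B3LYP-D3(BJ)/def2-SVP, 83.9 kcal/mol, to ωB97M-V/def2-TZVP, 92.1 kcal/mol. In its class, 42 steps computed alike, the same change comes to +9.6 kcal/mol in the median and to between +7.9 kcal/mol and +10.5 kcal/mol in eight of ten: this step lies inside that span. The barrier at ωB97M-V/def2-TZVP of a next step computed alike is estimated by its barrier at B3LYP-D3(BJ)/def2-SVP with the class's median added, give or take 1.7 kcal/mol: eight of ten or more of the counted steps lay inside. This step's own barriers, 83.9 kcal/mol at B3LYP-D3(BJ)/def2-SVP and 92.1 kcal/mol at ωB97M-V/def2-TZVP, differ by 8.2 kcal/mol; with the median added the sum reads 93.5 kcal/mol and misses by 1.4 kcal/mol: within the allowance. The 42 steps counted include this step.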